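`Fc1cccc([C:1]#[N+:3][S-:2])c1.CS[CH:9]=[CH2:4]>>CS[C@@H:9]1[C:1](c2cccc(F)c2)=[N:3][S:2][CH2:4]1`

`[CH:1]#[N+:3][S-:2].CS[CH:9]=[CH2:4]>>CS[C@H:9]1[CH:1]=[N:3][S:2][CH2:4]1`

The two reactions shown share their class: either one, taken from left to right as drawn, is a 1,3-dipolar cycloaddition of a nitrile sulfide to an alkene.

Same in both: the alkene on the left-hand side, with a methylthio group on C9 and C4 as its methylene end. Beside it on the left stands the nitrile sulfide, C1 triple-bonded to N3 and N3 bonded to S2, with a formal plus on N3 and a formal minus on S2. Each right-hand side is one neutral molecule, a five-membered ring of three carbons, one nitrogen and one sulfur. In ring order the atoms run C1, N3, S2, C4, C9 and back to C1. New on the right: C1-C9 and S2-C4. C1-N3 drops to a double bond, and C9-C4 drops to a single bond. The one change between the members is the group on C1: the 3-fluorophenyl member has a 3-fluorophenyl ring there, the hydrogen member a hydrogen. On both sides of each reaction this group sits directly on C1, an atom whose bonds change; on the right, C1 stands between N3 and C9 in the ring. In the 3-fluorophenyl member the fluorine sits further off, meta to the aryl carbon attached to C1.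

The four numbers rest on the structures optimised at B3LYP-D3(BJ)/def2-SVP; the four reaction energies are electronic energies, computed for the gas phase; both reaction energies are defined alike: the difference between the separate, relaxed molecules of the two sides, with the left-hand side subtracted; a difference of 1.0 kcal/mol or less is too close to call; above that, the lower reaction energy is the more negative or less positive one. For the reaction energy at M06-2X/def2-TZVP the calculation returns -45.3 kcal/mol for the 3-fluorophenyl member and -47.5 kcal/mol for the hydrogen member: the hydrogen member is lower in reaction energy by 2.2 kcal/mol. The reaction energies at ωB97M-V/def2-TZVP are -51.5 kcal/mol (the 3-fluorophenyl member) and -52.3 kcal/mol (the hydrogen member): too close to call, the difference being 0.8 kcal/mol. The hydrogen member's reaction energy less the 3-fluorophenyl member's equals the energy of an exchange on paper, in which the hydrogen member's reaction runs forwards and the 3-fluorophenyl member's backwards. The shifts from M06-2X/def2-TZVP to ωB97M-V/def2-TZVP are -6.2 kcal/mol (the 3-fluorophenyl member) and -4.8 kcal/mol (the hydrogen member); that takes the difference from -2.2 kcal/mol to -0.8 kcal/mol: a change of 1.4 kcal/mol. For this class the count runs over 1,131 pairs, which draw on 621 reactions: signs aside, the median is 6.0 kcal/mol for a reaction energy's shift and 0.4 kcal/mol for a difference's change, and 0.8 kcal/mol bounds the change in eight pairs out of ten; for the 890 pairs that can be ranked at M06-2X/def2-TZVP, the ranking at ωB97M-V/def2-TZVP is the same in 823, reversed in none and too close to call in 67; that count includes this pair. If a further pair from the class is to be judged, estimate the difference at ωB97M-V/def2-TZVP by the one at M06-2X/def2-TZVP; eight times out of ten the two lie within 0.8 kcal/mol; in 823 of the 890 ranked pairs the lower member stays the same; one reaction energy alone shifts by 6.0 kcal/mol in the median, at least double the 0.4 kcal/mol of a difference; the counts compare one setting with the other and give no verdict on either level. For this pair the rule is off by 1.4 kcal/mol, a miss outside the 0.8 kcal/mol that covers eight pairs in ten; the hydrogen member lies lower at M06-2X/def2-TZVP, while at ωB97M-V/def2-TZVP no lower member can be named.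

How often such an estimate holds was counted on some computed cases of the class; for further cases it may hold less often.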